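The forecaster thought at once of an alkyl group shifting from one carbon to another over an amide nitrogen. The reactant is `C[CH2:1][CH:4](N)[NH:5][C:7](=O)C#N`, and the products are `[H]/[N:5]=[CH:4]\N` and `C[CH2:1][C:7](=O)C#N`. Read off the drawings, C1 is the methylene carbon of the ethyl group, C4 is the carbon that carries the amino group, N5 is the amide nitrogen and C7 is the carbonyl carbon that also bears the cyano group. Between reactant and products C4-C1 breaks, N5-C7 breaks and C1-C7 forms. C4-N5 is drawn single in the reactant and rises to a double bond in the product. The four reacting atoms make a ring of four at the saddle point.

The forecaster reasoned that a saturated carbon bridging two other carbons in so small a ring could not overlap properly with both partners. It reasoned that the ring itself would add to the cost. The amino group was thought to give some push toward the new carbon-nitrogen double bond, and the forecaster judged that the cyano and carbonyl groups would make the acyl carbon a willing receiver. To the forecaster these helps would not remove the geometric penalty. It also expected the special stability of the amide to be given up at the saddle point. From all this the forecaster expected the step to be costly.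

On the look of the saddle point, the forecaster argued that the bonds gained and the bonds given up would roughly balance, so it expected a central transition state. The forecaster pictured the new carbon-carbon bond as stretched beyond a normal single bond. It expected the amide bond to be lengthened noticeably but not severed.

Now to what the calculation gives for the geometry. The saddle point shows 2.15 Å for C1-C7 and 2.45 Å for C4-C1 and 1.49 Å for N5-C7 at the transition state. On the two carbon-carbon distances around the migrating carbon: C1-C7 at the transition state, 2.15 Å, is shorter than C4-C1, 2.45 Å.

Distances say only so much about bonding, and here by bond order is meant the Wiberg bond order in the IAO basis, by charge the IAO charge, at B3LYP-D3(BJ)/def2-SVP on the data set's geometries. For the bond from the ethyl group to its old carbon, C4-C1 has made 75% of its change in bond order at the transition state. For the new bond to the acyl carbon, C1-C7 has made 38% of its change in bond order. For the amide bond, N5-C7 has made 31% of its change in bond order. On the two breaking bonds: C4-C1 is further along than N5-C7 at the transition state, because the bond order of C4-C1 at the transition state, 0.24, is smaller than that of N5-C7, 0.85. The calculation also gives C4-N5 with a bond order of 1.22 at the transition state. Over the set, on average the three forming and breaking bonds stand at 48% of their change in bond order, and the calculation gives a synchronicity of 0.71 at the transition state. The charges come out as -0.38 e on C1 at the transition state and 0.37 e on C7.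

The remaining question is how much the step costs, and for that what follows is electronic energy at B3LYP-D3/TZVP in the gas phase wherever nothing else is named, with each barrier counted from the reactant as the data set optimised it on its own. The energies are the RGD1 data set's own, at B3LYP-D3/TZVP; the set assigned the saddle point to this reaction with a trained classifier and reports no path followed from it at a DFT level; bond orders and charges are ours, at B3LYP-D3(BJ)/def2-SVP on the data set's geometries. The calculation gives an 80.8 kcal/mol barrier in electronic energy at B3LYP-D3/TZVP in the gas phase (above the reactant as the data set optimised it on its own). For the balance between the two sides it gives a 23.7 kcal/mol reaction energy in electronic energy at B3LYP-D3/TZVP in the gas phase (between the molecules of the two sides, each as the data set optimised it on its own). At this level, and counted this way, the step is more uphill than the forecaster's rough balance of bonds gained and given up would suggest. The way back comes with a reverse barrier of 57.1 kcal/mol in electronic energy at B3LYP-D3/TZVP in the gas phase (above the separate products, each as the data set optimised it on its own).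

That leaves the verdicts, item by item. On the height of the barrier: the blind forecast of 62.0 kcal/mol for the barrier in electronic energy at B3LYP-D3/TZVP in the gas phase (above the reactant as the data set optimised it on its own) was 18.8 kcal/mol too low. On the place of the saddle point between the two sides: the blind forecast that the transition state would be central holds: the transition state is central. On the new carbon-carbon bond: the blind forecast of 2.15 Å for C1-C7 at the transition state was exactly right, which counts as a hit. On the amide bond: the forecast of 1.80 Å for N5-C7 was 0.31 Å too long.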